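The nitrone `CC[N+:1](=[CH2:5])[O-:9]` carries an ethyl group on N1, and N1 also holds the methylene end C5 and the oxygen O9; N1 bears the formal positive charge and O9 the formal negative one. In the alkyne `Fc1c(F)c(F)c([C:8]#[CH:3])c(F)c1F`, C8 carries a pentafluorophenyl ring and the terminal carbon C3 carries a hydrogen. The step as drawn is `CC[N+:1](=[CH2:5])[O-:9].Fc1c(F)c(F)c([C:8]#[CH:3])c(F)c1F>>CC[N:1]1[CH2:5][C:8](c2c(F)c(F)c(F)c(F)c2F)=[CH:3][O:9]1`. The step drawn here, read from left to right, is a 1,3-dipolar cycloaddition of a nitrone to an alkyne. Two bonds form, C5-C8 and O9-C3, and a five-membered ring closes through N1, C5, C8, C3 and O9. C5-N1 drops to a single bond, and the triple bond C8-C3 is drawn as a double bond in the product, with the pentafluorophenyl ring still on C8.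

The saddle point and the minima on both sides were optimised at B3LYP-D3(BJ)/def2-SVP; each of the other levels is a single point on those geometries. How high is the barrier at each level, and what does each other level do to the value from the geometry's own level? What becomes of the reaction energy? The setting, unless another is named: electronic energy, B3LYP-D3(BJ)/def2-SVP, the gas phase, with a barrier measured from the separated molecules.

Take a change of basis set alone: set against B3LYP-D3(BJ)/def2-SVP, B3LYP-D3(BJ)/def2-TZVP//B3LYP-D3(BJ)/def2-SVP raises the barrier, counted from the separated molecules, by 5.4 kcal/mol; both barriers are in electronic energy in the gas phase. Now a change of functional alone: set against B3LYP-D3(BJ)/def2-SVP, PBE0-D3(BJ)/def2-SVP//B3LYP-D3(BJ)/def2-SVP lowers the barrier, counted from the separated molecules, by 1.5 kcal/mol; both barriers are in electronic energy in the gas phase. Next, both changes at once: set against B3LYP-D3(BJ)/def2-SVP, PBE0-D3(BJ)/def2-TZVP//B3LYP-D3(BJ)/def2-SVP raises the barrier, counted from the separated molecules, by 3.2 kcal/mol; both barriers are in electronic energy in the gas phase.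

The barriers themselves come next, in the same order of levels. Level after level on the same structures (the saddle point and the minima on both sides, from B3LYP-D3(BJ)/def2-SVP), the barrier in electronic energy above the separated molecules in the gas phase reads 5.8 kcal/mol at B3LYP-D3(BJ)/def2-SVP, 11.2 kcal/mol at B3LYP-D3(BJ)/def2-TZVP, 4.3 kcal/mol at PBE0-D3(BJ)/def2-SVP and 9.0 kcal/mol at PBE0-D3(BJ)/def2-TZVP.

Now the reaction energies, from the reactants to the ring product. The calculation gives a -53.1 kcal/mol reaction energy in electronic energy between the separate, relaxed molecules of the two sides at B3LYP-D3(BJ)/def2-SVP in the gas phase. A change of basis set alone brings a -44.7 kcal/mol reaction energy in electronic energy between the separate, relaxed molecules of the two sides at B3LYP-D3(BJ)/def2-TZVP//B3LYP-D3(BJ)/def2-SVP in the gas phase. A change of functional alone brings a -60.4 kcal/mol reaction energy in electronic energy between the separate, relaxed molecules of the two sides at PBE0-D3(BJ)/def2-SVP//B3LYP-D3(BJ)/def2-SVP in the gas phase. Both changes at once bring a -53.7 kcal/mol reaction energy in electronic energy between the separate, relaxed molecules of the two sides at PBE0-D3(BJ)/def2-TZVP//B3LYP-D3(BJ)/def2-SVP in the gas phase.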